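Two bonds to make and one to break, and here is the step on the board: `FC(F)(F)c1cccc(C[C:5]#[CH:2])c1.C[B:7](C)[Cl:9]>>C[B:7](C)/[CH:2]=[C:5](/Cc1cccc(C(F)(F)F)c1)[Cl:9]`. C2-B7 forms, C5-Cl9 forms, and B7-Cl9 breaks. The step drawn here, read from left to right, is a haloboration of an alkyne, boron and the halogen adding to one side over four centres. Partner A is `[CH:2]#[C:5]Cc1cccc(C(F)(F)F)c1`, which bears C2 and C5, and partner B is `C[B:7](C)[Cl:9]`, which bears B7 and Cl9.

Let us see what sits on the reacting atoms. C2 is the terminal alkyne carbon and carries one hydrogen. C5 carries a methylene group, and that group is joined to a benzene ring with a trifluoromethyl group in the meta position. B7 carries two methyl groups besides Cl9. On the right of the arrow, C2 and C5 are joined by a double bond, with boron on C2 and chlorine on C5.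

How long are the three bonds at the saddle point? The optimised structure has a single imaginary frequency of 301i cm-1 and lengths of 1.70 Å for C2-B7 and 2.48 Å for C5-Cl9 and 2.02 Å for B7-Cl9 at the transition state. Beside that we write a C2-B7 distance of 1.56 Å at the product end of the path and a C5-Cl9 distance of 1.76 Å. The bond that has to break starts with a B7-Cl9 distance of 1.79 Å at the reactant end of the path.

Let us fix our terms: by bond order is meant the Wiberg bond order in the IAO basis, by charge the IAO charge, at B3LYP-D3(BJ)/def2-SVP. Now, how far has each bond come? C2-B7 has covered 63% of the way to its product bond order at the transition state, and B7-Cl9 has covered 39% of the way to its product bond order. For the remaining bond, C5-Cl9 has covered 21% of the way to its product bond order. We can put the two new bonds side by side: at the transition state, C5-Cl9 is less advanced than C2-B7. And where does this point lie between the two ends? The transition state is central, and on average the three forming and breaking bonds stand at 41% of their change in bond order at the transition state.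

Which partner gives electrons? Partner A has given up 0.31 e of charge at the transition state, and partner B has taken up 0.31 e of charge at the transition state. On the chlorine we can follow this atom by atom: the calculation has a charge of -0.12 e on Cl9 at the reactant end of the path and a charge of -0.26 e on Cl9 at the transition state.

Now we turn to energies, and what follows is free energy (low modes after Grimme, 1 atm) at ωB97M-V/def2-TZVP on geometries from B3LYP-D3(BJ)/def2-SVP in the gas phase, with each barrier counted from the complex of the two partners, wherever nothing else is named. What does it cost to bend each partner into shape? In the calculation, the electronic distortion energy of partner B at B3LYP-D3(BJ)/def2-SVP in the gas phase, 27.2 kcal/mol, is larger than that of partner A, 16.3 kcal/mol. Against this cost we set an electronic interaction energy of -32.7 kcal/mol between the two distorted partners at the transition state at B3LYP-D3(BJ)/def2-SVP in the gas phase.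

How high is the barrier? The calculation gives a 22.8 kcal/mol barrier at ωB97M-V/def2-TZVP//B3LYP-D3(BJ)/def2-SVP in the gas phase, in free energy (low modes after Grimme, 1 atm), above the complex of the two partners. And where does the step end? We close the profile on the board with a -4.7 kcal/mol reaction energy at ωB97M-V/def2-TZVP//B3LYP-D3(BJ)/def2-SVP in the gas phase, in free energy (low modes after Grimme, 1 atm), between the minima at the two ends of the path.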